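`N/[C:3](O)=[C:2](\N)[CH:5]=O`

Two bonds carry this step: C5-H5 breaks and C3-H5 forms. In the starting material `N/[C:3](O)=[C:2](\N)[CH:5]=O`, H5 is the hydrogen of the aldehyde group on C5. C5 is attached to C2, and C2 is joined by a double bond to C3, the carbon that holds a hydroxyl group and an amino group. Moving H5 from C5 across to C3 gives `N[C@@H:3](O)[C:2](N)=[C:5]=O`. As drawn, C3-C2 drops to a single bond and C2-C5 rises to a double bond, so C5 ends up doubly bonded both to C2 and to its oxygen, while C3 becomes a carbon with four single bonds. At the saddle point the reacting atoms C3, C2, C5 and H5 form a ring of four atoms.

For somebody who wants to use such a number, the questions are plain. How high is the climb for this hydrogen shift? What does it become when the same structures are handed to another functional and another basis set? And what does the product end cost against the starting end?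

A word on conventions is needed at this point: the level is B3LYP-D3(BJ)/def2-SVP in the gas phase and the energies are given in electronic energy, unless something else is named; a barrier is counted from the minimum at the reactant end of the path.

For the climb, the calculation gives a barrier of 59.9 kcal/mol in electronic energy above the minimum at the reactant end of the path at B3LYP-D3(BJ)/def2-SVP in the gas phase. The two other levels are single points on the optimised saddle point and minima. From these come a barrier of 62.4 kcal/mol in electronic energy above the minimum at the reactant end of the path at M06-2X/def2-TZVP//B3LYP-D3(BJ)/def2-SVP in the gas phase, and then a barrier of 60.7 kcal/mol in electronic energy above the minimum at the reactant end of the path at ωB97M-V/def2-TZVP//B3LYP-D3(BJ)/def2-SVP in the gas phase.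

Now the two ends of the path. At the geometry's own level the calculation gives a reaction energy of 26.7 kcal/mol in electronic energy between the minima at the two ends of the path at B3LYP-D3(BJ)/def2-SVP in the gas phase. The single points give a reaction energy of 22.0 kcal/mol in electronic energy between the minima at the two ends of the path at M06-2X/def2-TZVP//B3LYP-D3(BJ)/def2-SVP in the gas phase, and then a reaction energy of 21.9 kcal/mol in electronic energy between the minima at the two ends of the path at ωB97M-V/def2-TZVP//B3LYP-D3(BJ)/def2-SVP in the gas phase.

What remains is how the barrier moves with the change of level, taken in the same order. According to the calculation, going from B3LYP-D3(BJ)/def2-SVP to M06-2X/def2-TZVP//B3LYP-D3(BJ)/def2-SVP, in electronic energy in the gas phase, raises the barrier, counted from the minimum at the reactant end of the path, by 2.5 kcal/mol. For the other functional, going from B3LYP-D3(BJ)/def2-SVP to ωB97M-V/def2-TZVP//B3LYP-D3(BJ)/def2-SVP, in electronic energy in the gas phase, moves the barrier, counted from the minimum at the reactant end of the path, by 0.8 kcal/mol, which counts as about the same.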